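`[CH2:5]=[N+:1]=[N-:3].COC(=O)[C:8]1=[CH:6]C(=O)C=CC1=O`

What happens to the addition of `[CH2:5]=[N+:1]=[N-:3]` to the ring when the methoxycarbonyl group on C8 is replaced by an acetyl group?

Let us begin with what stays the same. In both reactions the small partner is `[CH2:5]=[N+:1]=[N-:3]`, a chain of three heavy atoms: C5, N1 and N3. In both, the other partner is a six-membered ring with two ring carbonyl groups and two carbon-carbon double bonds, and the double bond that reacts joins C6, which bears a hydrogen, to C8. Two bonds form, C5-C6 and N3-C8. C6-C8 drops to a single bond, and C5-N1 drops to a single bond. A new ring of five atoms closes, made of C5, C6, C8, N3 and N1, and it is fused to the six-membered ring. For the methoxycarbonyl member the whole step is written `[CH2:5]=[N+:1]=[N-:3].COC(=O)[C:8]1=[CH:6]C(=O)C=CC1=O>>COC(=O)[C@@:8]12C(=O)C=CC(=O)[C@@H:6]1[CH2:5][N:1]=[N:3]2`, and for the acetyl member `[CH2:5]=[N+:1]=[N-:3].CC(=O)[C:8]1=[CH:6]C(=O)C=CC1=O>>CC(=O)[C@@:8]12C(=O)C=CC(=O)[C@@H:6]1[CH2:5][N:1]=[N:3]2`.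

The one difference is the group on C8: `COC(=O)[C:8]1=[CH:6]C(=O)C=CC1=O` carries the methoxycarbonyl group there, and `CC(=O)[C:8]1=[CH:6]C(=O)C=CC1=O` carries the acetyl group. Now look at where that group sits. C8 is one of the atoms that receives a new bond, N3-C8. The changed group therefore stands directly on a reacting atom, and C6, at the other end of the reacting double bond, is its neighbour.

That leaves three things open. How high is the barrier in each member? Does N3-C8, the bond at the changed carbon, come along differently from C5-C6, the bond one atom away? And where does each step end?

What follows is electronic energy at ωB97M-V/def2-TZVP on geometries from B3LYP-D3(BJ)/def2-SVP in the gas phase wherever nothing else is named, with each barrier counted from the separated molecules. In the calculation, going from the methoxycarbonyl member to the acetyl member lowers the barrier in electronic energy above the separated molecules at ωB97M-V/def2-TZVP//B3LYP-D3(BJ)/def2-SVP in the gas phase by 2.2 kcal/mol, from 2.3 kcal/mol to 0.1 kcal/mol.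

Now to the two transition states, and to the bonds at each. By bond order is meant the Wiberg bond order in the IAO basis, by charge the IAO charge, at B3LYP-D3(BJ)/def2-SVP. Take N3-C8, the bond on the carbon that carries the changed group, and set it beside C5-C6. At the transition state of the methoxycarbonyl member, N3-C8 is less advanced than C5-C6. At the transition state of the acetyl member, C5-C6 is further along than N3-C8.

How evenly do the two new bonds grow in each member? The calculation finds that the synchronicity at the transition state of the methoxycarbonyl member, 0.60, is larger than that at the transition state of the acetyl member, 0.53.

And what of their mean progress, and of the charges on the four atoms that receive the new bonds? The two members are about the same in the mean share of their change in bond order that the two forming bonds have made, the charge on C5, the charge on N3, the charge on C6 and the charge on C8, all at the transition state.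

Where on the path do these saddle points stand? The transition state is early in both members.

Where does each step end? On the computed energies of the two sides, the reaction energy in electronic energy between the separate, relaxed molecules of the two sides at ωB97M-V/def2-TZVP//B3LYP-D3(BJ)/def2-SVP in the gas phase for the acetyl member, -34.8 kcal/mol, is lower than that for the methoxycarbonyl member, -33.5 kcal/mol.

The optimised structures carry energies of their own too, and there the barrier in electronic energy above the separated molecules at B3LYP-D3(BJ)/def2-SVP in the gas phase for the methoxycarbonyl member, -0.9 kcal/mol, is higher than that for the acetyl member, -2.9 kcal/mol.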